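In the step `[CH2:8]=[O+:5][O-:3].FC(F)(F)C1([OH:1])CCCC1>>FC(F)(F)C1([O:1][CH2:8][O:5][OH:3])CCCC1`, how far have the drawn bond changes come at the transition state, and where does that saddle point lie in energy?

The step drawn here, read from left to right, is an addition of the O-H bond of a single water or alcohol molecule across a carbonyl oxide, computed in the gas phase.

Of the two molecules, partner A is `[CH2:8]=[O+:5][O-:3]`, which bears O3, O5 and C8, and partner B is `[OH:1]C1(C(F)(F)F)CCCC1`, which bears O1 and H1. In partner A, C8 is a methylene carbon doubly bonded to O5, which carries the formal positive charge, and O3 at the end of the chain carries the formal negative charge. In partner B, O1 bears H1 and stands on a ring carbon that also carries the trifluoromethyl group. The ring of partner B has five carbon atoms. Two bonds form, C8-O1 and O3-H1, and one breaks, O1-H1. C8-O5 drops to a single bond.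

The open questions follow from this drawing. How long are the three bonds at the saddle point? How far has each come? Which partner gives up electrons, and what does it cost to bend each partner into shape? How high is the barrier?

The optimised saddle point has 2.04 Å for C8-O1 and 1.48 Å for O3-H1 and 1.07 Å for O1-H1 at the transition state. As yardsticks, the path offers an O1-H1 distance of 0.99 Å at the reactant end of the path, a C8-O1 distance of 1.40 Å at the product end of the path and an O3-H1 distance of 0.97 Å.

For the progress of each bond, the charges are IAO charges and the bond orders are of Wiberg's kind, in the IAO basis, at B3LYP-D3(BJ)/def2-SVP. The saddle point carries a C8-O1 bond order of 0.32 at the transition state, an O3-H1 bond order of 0.26 and an O1-H1 bond order of 0.62. The double bond drawn between C8 and O5 shows a C8-O5 bond order of 1.45. C8-O1 has covered 32% of the way to its product bond order, and O3-H1 has covered 17% of the way to its product bond order. For the bond being broken, O1-H1 has covered 17% of the way to its product bond order, and at the transition state, O3-H1 and O1-H1 are about equally far along. Along the path O3-H1 and O1-H1 change together, and along the path the bonds change in one stage.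

Where does the saddle point lie between reactant and product? The transition state is early, and on average the three forming and breaking bonds stand at 22% of their change in bond order at the transition state.

Which way does charge move? Partner B has given up 0.05 e of charge at the transition state, and partner A has taken up 0.05 e of charge at the transition state. For the frontier orbitals, the gap from the HOMO of partner B to the LUMO of partner A at B3LYP-D3(BJ)/def2-SVP, 5.4 eV, is smaller than the gap from the HOMO of partner A to the LUMO of partner B at B3LYP-D3(BJ)/def2-SVP, 7.9 eV.

Now to the energies: what follows is electronic energy at ωB97M-V/def2-TZVP on geometries from B3LYP-D3(BJ)/def2-SVP in the gas phase, with each barrier counted from the separated molecules, wherever nothing else is named. On the cost of bending the partners, the electronic distortion energy of partner B at B3LYP-D3(BJ)/def2-SVP in the gas phase, 9.5 kcal/mol, is smaller than that of partner A, 12.3 kcal/mol. The two distorted partners meet with an electronic interaction energy of -31.4 kcal/mol between the two distorted partners at the transition state at B3LYP-D3(BJ)/def2-SVP in the gas phase.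

For the height of the step, the calculation arrives at a barrier that comes to -6.1 kcal/mol in electronic energy above the separated molecules at ωB97M-V/def2-TZVP//B3LYP-D3(BJ)/def2-SVP in the gas phase.

The second count comes out as a barrier that comes to 7.2 kcal/mol in electronic energy above the complex of the two partners at ωB97M-V/def2-TZVP//B3LYP-D3(BJ)/def2-SVP in the gas phase.

Counted from the separated molecules this barrier is negative: the two first bind to a complex 13.3 kcal/mol below them, and the saddle point still lies below where they started.

Where does the step end? It closes with a reaction energy of -52.1 kcal/mol in electronic energy between the separate, relaxed molecules of the two sides at ωB97M-V/def2-TZVP//B3LYP-D3(BJ)/def2-SVP in the gas phase.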